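`CC[C@@:4]1(c2ccco2)[CH2:8][C:2](=O)[O:5]1`

Two bonds have to break, C8-C2 and C4-O5, and you find both in the reaction as drawn: `CC[C@@:4]1(c2ccco2)[CH2:8][C:2](=O)[O:5]1>>CC[C:4](c1ccco1)=[CH2:8].O=[C:2]=[O:5]`. The step drawn here, read from left to right, is a loss of carbon dioxide from a beta-lactone ([2+2] cycloreversion to an alkene). What is the molecule on the left? It is a lactone whose ring holds four atoms, one of them oxygen. Walk round it once: C4 is joined to C8, a methylene carbon; C8 is joined to the carbonyl carbon C2; C2 is joined to the ring oxygen O5; and O5 closes the ring onto C4. What else sits at the reacting atoms? C4 carries an ethyl group and a furan ring, attached through the ring carbon next to the furan oxygen, and the drawing gives C4 a defined configuration. C2 carries its carbonyl oxygen. And on the right? You see two molecules, and no new pair of atoms is joined in either. One is an alkene: C8-C4 rises to a double bond, with C8 as a methylene end and C4 as a flat carbon bearing the ethyl group and the furan ring. The other is carbon dioxide: O5-C2 rises to a double bond, on the far side of C2 from its carbonyl oxygen. The two levels differ in how the energy is computed, not in the structures: the geometries are those of B3LYP-D3(BJ)/def2-SVP; reaction energies are differences between the separate, relaxed molecules of the two sides; electronic energies in the gas phase are used throughout. For this step the calculation gives a reaction energy of -11.1 kcal/mol at B3LYP-D3(BJ)/def2-SVP and of -8.8 kcal/mol at ωB97M-V/def2-TZVP, a shift of +2.3 kcal/mol. Over 172 counted steps of this class, the shift has its median at +1.2 kcal/mol; +0.3 kcal/mol to +1.7 kcal/mol holds eight of ten; among those counted, this step lies over that span. As to a further step of the class, the reaction energy at ωB97M-V/def2-TZVP is estimated as the one at B3LYP-D3(BJ)/def2-SVP plus 1.2 kcal/mol, allowing 0.9 kcal/mol, that span's farthest reach from its median; the margin is on the shift between the two levels alone, not on how accurate either level is. Worked on this step, -11.1 kcal/mol plus 1.2 kcal/mol makes -9.9 kcal/mol, against -8.8 kcal/mol at ωB97M-V/def2-TZVP, a gap of 1.1 kcal/mol, outside the margin.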